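All the forecaster could see was the drawing of the step, the bonds that change, the level and the medium; it saw no number from the calculation. The step as drawn is `F[C:9]([CH2:4][C@@H:8](c1ccccc1)[CH:7]=[CH2:2])=[CH2:1]>>F[C:9](=[CH2:4])[CH2:1][CH2:2]/[CH:7]=[CH:8]\c1ccccc1`. The step drawn here, read from left to right, is a Cope rearrangement. Reading the drawing, C8 carries the phenyl ring and C9 carries the fluorine. C8-C4 breaks and the new bond C2-C1 forms between the two alkene ends, C2-C7 drops to a single bond, C7-C8 rises to a double bond, C9-C1 drops to a single bond and C4-C9 rises to a double bond.

The forecaster reasoned that C8 would carry radical-like character at the transition state and that the phenyl ring would spread it out. That should lower the barrier relative to an unsubstituted hexadiene and should leave both the forming and the breaking bond somewhat long. The forecaster argued that the chair would force the phenyl ring into a pseudo-axial position because phenyl and chain would end up on the same side of the new double bond. It expected this to cost something and to take back part of the gain. The fluorine on C9 was thought to have a small effect, perhaps a slightly stabilizing one, because it stood at the centre of one allyl fragment. The forecaster reasoned that the step should release energy because the new double bond would end up conjugated with the phenyl ring. It concluded that C2-C1 should stay longer than C8-C4 at the transition state, and that the two distances should stay close enough for the position to count as central. From these effects the forecaster inferred one figure for the barrier and one length for each of the two bonds.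

Now the energies. What follows is electronic energy at ωB97M-V/def2-TZVP on geometries from B3LYP-D3(BJ)/def2-SVP in the gas phase, with each barrier counted from the reactant at its lowest located minimum, wherever nothing else is named. Over the whole step the calculation gives a reaction energy of -1.1 kcal/mol at ωB97M-V/def2-TZVP//B3LYP-D3(BJ)/def2-SVP in the gas phase, in electronic energy, between the reactant and the product, each at its lowest located minimum. In the calculation the climb to the saddle point comes out as a barrier of 41.9 kcal/mol at ωB97M-V/def2-TZVP//B3LYP-D3(BJ)/def2-SVP in the gas phase, in electronic energy, above the reactant at its lowest located minimum. The blind forecast of 33.0 kcal/mol for the barrier in electronic energy above the reactant at its lowest located minimum at ωB97M-V/def2-TZVP//B3LYP-D3(BJ)/def2-SVP in the gas phase proved 8.9 kcal/mol too low.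

The path runs in one stage. On the breaking side the path starts from C8-C4 at 1.55 Å at the reactant end of the path and reaches C8-C4 at 2.14 Å at the transition state. The forecast of 2.05 Å for C8-C4 proved 0.09 Å too short, which counts as a hit. On the forming side the saddle point has C2-C1 at 2.16 Å. The forecast of 2.25 Å for C2-C1 proved 0.09 Å too long, which counts as a hit. The finished bond stands as C2-C1 at 1.55 Å at the product end of the path. C2-C1 at the transition state, 2.16 Å, and C8-C4, 2.14 Å, are about the same.

Lengths are one measure, and bond orders are another. By bond order is meant the Wiberg bond order in the IAO basis, by charge the IAO charge, at B3LYP-D3(BJ)/def2-SVP. The two bonds being made and broken show C2-C1 with a bond order of 0.40 at the transition state and C8-C4 with a bond order of 0.44. The fragment with the phenyl ring has C7-C8 with a bond order of 1.37 and C2-C7 with a bond order of 1.50. The fragment with the fluorine has C4-C9 with a bond order of 1.39 and C9-C1 with a bond order of 1.44. C2-C1 stands at 41% of its change in bond order, and C8-C4 stands at 55% of its change in bond order. On average the two forming and breaking bonds stand at 48% of their change in bond order, with a synchronicity of 0.86 at the transition state. As to where the saddle point lies along the path, the blind forecast that the transition state would be central holds: the saddle point is central.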